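I look at what sits on the reacting atoms in `[CH2:6]=[CH:9][CH:3]=[CH2:1].O=C(C(F)(F)F)[C:8]#[C:2]c1ccccc1>>O=C(C(F)(F)F)[C:8]1=[C:2](c2ccccc2)[CH2:1][CH:3]=[CH:9][CH2:6]1`. C8 carries the trifluoromethyl ketone group. C2 carries the phenyl ring. C1 and C6 are the bare methylene ends of the four-carbon chain C6, C9, C3, C1. I commit to the bonds now. C6-C8 forms and C1-C2 forms, so a six-membered ring closes. C9-C3 rises to a double bond. C6-C9 and C3-C1 each drop to a single bond. C8-C2 goes from a triple bond to the ring double bond.

As drawn, from left to right, this step is a Diels-Alder reaction with an alkyne as the dienophile. Turning an acyl group about its bond to the alkyne carbon can give more than one saddle point, and this record holds one, so its barrier is not shown to be the lowest; a check of eight reactions of amide, aldehyde, trifluoromethyl ketone and diester alkynes (b3lyp-d3bj with def2-svp, up to five starts each) found two to four, the two lowest about the same in height on six, close on two.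

Now the height of the climb. From the structures one would expect the trifluoromethyl ketone on C8 to pull electron density out of the triple bond. The forecaster reasoned that this pull would bring the barrier down. The phenyl ring on C2 was thought to offset that slightly. The forecaster judged that an unactivated diene would keep the barrier from being very low. It reasoned that a triple bond would be a stiffer partner than a comparably activated alkene.

The other end of the step comes next. The forecaster reasoned that two pi bonds would be traded for two sigma bonds. It expected a downhill step because the triple bond would be high in energy and the product would keep its conjugation.

I need a number now, and a convention for it. The setting, unless another is named: electronic energy, ωB97M-V/def2-TZVP//B3LYP-D3(BJ)/def2-SVP, the gas phase, with a barrier measured from the separated molecules. The calculation gives an 18.8 kcal/mol barrier above the separated molecules, in electronic energy at ωB97M-V/def2-TZVP//B3LYP-D3(BJ)/def2-SVP in the gas phase. The blind forecast of 22.0 kcal/mol for the barrier in electronic energy above the separated molecules at ωB97M-V/def2-TZVP//B3LYP-D3(BJ)/def2-SVP in the gas phase was 3.2 kcal/mol too high.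

Where does the count begin? The same saddle point has a 20.5 kcal/mol barrier above the complex of the two partners, in electronic energy at ωB97M-V/def2-TZVP//B3LYP-D3(BJ)/def2-SVP in the gas phase. Counted from the complex of the two partners the barrier in electronic energy at B3LYP-D3(BJ)/def2-SVP in the gas phase is 3.6 kcal/mol higher than counted from the separated molecules. The depth of the complex is no sharp number here: in a double-zeta basis close partners borrow each other's basis functions, and that lowers both the complex and the transition state by a few kcal/mol against the separated molecules.

Now I hold the geometries still and swap only the method behind the energy. I go through the methods in one line. The barrier in electronic energy above the separated molecules in the gas phase, always with the saddle point and the minima on both sides as optimised at B3LYP-D3(BJ)/def2-SVP, comes to 12.7 kcal/mol at B3LYP-D3(BJ)/def2-SVP, 22.7 kcal/mol at B3LYP/6-31G(d), 16.9 kcal/mol at ωB97X-D/def2-SVP and 18.8 kcal/mol at ωB97M-V/def2-TZVP. I take the shifts one at a time against the geometry's own level. In electronic energy in the gas phase, the change from B3LYP-D3(BJ)/def2-SVP to B3LYP/6-31G(d)//B3LYP-D3(BJ)/def2-SVP raises the barrier, counted from the separated molecules, by 10.0 kcal/mol. In electronic energy in the gas phase, the change from B3LYP-D3(BJ)/def2-SVP to ωB97X-D/def2-SVP//B3LYP-D3(BJ)/def2-SVP raises the barrier, counted from the separated molecules, by 4.2 kcal/mol.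

Last, I change the surroundings of the same saddle point. At B3LYP-D3(BJ)/def2-SVP, in electronic energy, a conductor-like polarizable continuum model of acetonitrile in place of the gas phase moves the barrier, counted from the separated molecules, by 0.1 kcal/mol: the two values count as about the same; at B3LYP-D3(BJ)/def2-SVP, in electronic energy, the SMD (solvation model based on density) continuum model of acetonitrile in place of the gas phase moves the barrier, counted from the separated molecules, by 0.3 kcal/mol: the two values count as about the same. At B3LYP-D3(BJ)/def2-SVP, in electronic energy, a conductor-like polarizable continuum model of toluene in place of the gas phase moves the barrier, counted from the separated molecules, by 0.0 kcal/mol: the two values count as about the same; at B3LYP-D3(BJ)/def2-SVP, in electronic energy, the SMD (solvation model based on density) continuum model of toluene in place of the gas phase moves the barrier, counted from the separated molecules, by 0.4 kcal/mol: the two values count as about the same.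

Where does the step lead? The step shows a reaction energy that comes to -61.7 kcal/mol between the separate, relaxed molecules of the two sides, in electronic energy at ωB97M-V/def2-TZVP//B3LYP-D3(BJ)/def2-SVP in the gas phase. The path has a reaction energy that comes to -59.4 kcal/mol between the minima at the two ends of the path, in electronic energy at ωB97M-V/def2-TZVP//B3LYP-D3(BJ)/def2-SVP in the gas phase. The same path also has a reaction energy that comes to -57.5 kcal/mol between the minima at the two ends of the path, in electronic energy at B3LYP-D3(BJ)/def2-SVP in the gas phase. The blind forecast of -52.0 kcal/mol for the reaction energy in electronic energy between the separate, relaxed molecules of the two sides at ωB97M-V/def2-TZVP//B3LYP-D3(BJ)/def2-SVP in the gas phase was 9.7 kcal/mol too high.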